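Bonds to keep straight here: in `COC(OC)[C:9]#[N+:7][N-:5][CH:2]=[C:8](C)[CH3:4]>>COC(OC)/[CH:9]=[N:7]/[N:5]=[CH:2]\[C:8](C)=[CH2:4]`, H4-C9 forms and H4-C4 breaks. H4 starts on the methyl carbon C4, which is attached to C8, and it has to end up on C9, the carbon that carries the dimethoxymethyl group. The chain between those two carbons runs through C8, C2, N5 and N7. The rest of the drawing rearranges in the same step: C4-C8 rises to a double bond, C8-C2 drops to a single bond, C2-N5 rises to a double bond, and N7-C9 is drawn triple on the left and double on the right. The formal plus on N7 and the formal minus on N5 are absent from the product as drawn. As drawn, from left to right, this step is a [1,6] shift of hydrogen from a methyl group, cis to the dipole on the far carbon of the vinyl group, to the nitrile carbon of an N-vinyl nitrile imine, giving an azine. This shift is one of two rival steps of this nitrile imine, and this calculation does not show it to beat the other, ring closure to a 4H-pyrazole.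

Questions for later me: how high is the barrier to carrying H4 across, what is the reaction energy, and how far do these numbers differ from level to level?

The saddle point and the minima on both sides were optimised at B3LYP-D3(BJ)/def2-SVP; every other level below is a single point on those structures. What follows is electronic energy at B3LYP-D3(BJ)/def2-SVP in the gas phase, with each barrier counted from the reactant at its lowest located minimum, wherever nothing else is named. For this shift the calculation finds a barrier that comes to 23.5 kcal/mol above the reactant at its lowest located minimum, in electronic energy at B3LYP-D3(BJ)/def2-SVP in the gas phase. The two ends of the step are separated by a reaction energy that comes to -19.9 kcal/mol between the reactant and the product, each at its lowest located minimum, in electronic energy at B3LYP-D3(BJ)/def2-SVP in the gas phase.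

Now the single points, one functional at a time. Start with PBE0-D3(BJ)/def2-SVP, which keeps the basis set of the geometry. The saddle point now stands at a barrier that comes to 22.5 kcal/mol above the reactant at its lowest located minimum, in electronic energy at PBE0-D3(BJ)/def2-SVP//B3LYP-D3(BJ)/def2-SVP in the gas phase. The azine end of the step comes with a reaction energy that comes to -18.8 kcal/mol between the reactant and the product, each at its lowest located minimum, in electronic energy at PBE0-D3(BJ)/def2-SVP//B3LYP-D3(BJ)/def2-SVP in the gas phase. Set against B3LYP-D3(BJ)/def2-SVP, PBE0-D3(BJ)/def2-SVP//B3LYP-D3(BJ)/def2-SVP moves the barrier, counted from the reactant at its lowest located minimum, by 1.0 kcal/mol: the two values count as about the same; both barriers are in electronic energy in the gas phase.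

Same functional, other basis set: PBE0-D3(BJ)/def2-TZVP. Here the hydrogen shift has a barrier that comes to 23.5 kcal/mol above the reactant at its lowest located minimum, in electronic energy at PBE0-D3(BJ)/def2-TZVP//B3LYP-D3(BJ)/def2-SVP in the gas phase. Its two ends are separated by a reaction energy that comes to -19.7 kcal/mol between the reactant and the product, each at its lowest located minimum, in electronic energy at PBE0-D3(BJ)/def2-TZVP//B3LYP-D3(BJ)/def2-SVP in the gas phase. Set against B3LYP-D3(BJ)/def2-SVP, PBE0-D3(BJ)/def2-TZVP//B3LYP-D3(BJ)/def2-SVP moves the barrier, counted from the reactant at its lowest located minimum, by 0.0 kcal/mol: the two values count as about the same; both barriers are in electronic energy in the gas phase.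

The second functional comes in with ωB97X-D/def2-SVP. The single point on the saddle point yields a barrier that comes to 23.4 kcal/mol above the reactant at its lowest located minimum, in electronic energy at ωB97X-D/def2-SVP//B3LYP-D3(BJ)/def2-SVP in the gas phase. For the whole step there is a reaction energy that comes to -22.7 kcal/mol between the reactant and the product, each at its lowest located minimum, in electronic energy at ωB97X-D/def2-SVP//B3LYP-D3(BJ)/def2-SVP in the gas phase. Set against B3LYP-D3(BJ)/def2-SVP, ωB97X-D/def2-SVP//B3LYP-D3(BJ)/def2-SVP moves the barrier, counted from the reactant at its lowest located minimum, by 0.1 kcal/mol: the two values count as about the same; both barriers are in electronic energy in the gas phase.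

The round closes with ωB97X-D/6-311+G(d,p). The saddle point here stands at a barrier that comes to 23.5 kcal/mol above the reactant at its lowest located minimum, in electronic energy at ωB97X-D/6-311+G(d,p)//B3LYP-D3(BJ)/def2-SVP in the gas phase. The azine end comes with a reaction energy that comes to -24.8 kcal/mol between the reactant and the product, each at its lowest located minimum, in electronic energy at ωB97X-D/6-311+G(d,p)//B3LYP-D3(BJ)/def2-SVP in the gas phase. Set against B3LYP-D3(BJ)/def2-SVP, ωB97X-D/6-311+G(d,p)//B3LYP-D3(BJ)/def2-SVP moves the barrier, counted from the reactant at its lowest located minimum, by 0.0 kcal/mol: the two values count as about the same; both barriers are in electronic energy in the gas phase.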